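The nitro member: `COC(=O)[C@@H]1[C@@H]([N+](=O)[O-])[C@:9]2(C)[N:6]=[CH:8][C@H:1]1[N:3]=[N:7]2>>COC(=O)[C@@H]1[C@@H]([N+](=O)[O-])[C:9](C)=[N:6][CH:8]=[CH:1]1.[N:3]#[N:7]`. The ethyl member: `CC[C@@H]1[C@@H](C(=O)OC)[C@H:1]2[CH:8]=[N:6][C@:9]1(C)[N:7]=[N:3]2>>CC[C@@H]1[C@@H](C(=O)OC)[CH:1]=[CH:8][N:6]=[C:9]1C.[N:3]#[N:7]`.

Taken from left to right as drawn, each of the two reactions is a retro-Diels-Alder loss of dinitrogen from the bridged adduct of an azine and an alkene or allene.

The nitro member and the ethyl member each have one bridged bicyclic molecule on the left-hand side. On the right-hand side each has two molecules: dinitrogen and a six-membered ring of five carbon atoms and one nitrogen atom. In the bicyclic molecule, the bridgehead carbons C1 and C9 are linked by three bridges of two atoms each: N3 and N7, C8 and N6, and two unlabelled ring carbons. C9 bears a methyl group. In both reactions two bonds break, C9-N7 and N3-C1. N7-N3 rises to a triple bond, C9-N6 rises to a double bond, C1-C8 rises to a double bond, and C8-N6 drops to a single bond. The ring on the right-hand side consists of C9, N6, C8, C1 and the two unlabelled carbons. The unlabelled carbon bonded to C1 bears the methyl ester group. The one group that is changed stands on the other unlabelled carbon, the one bonded to C9: a nitro group in the nitro member, an ethyl group in the ethyl member. On each side of each reaction, this group is attached to a carbon next to C9, and that carbon lies two ring bonds from C1, by way of the ester-bearing carbon.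

Which member has the lower, that is the more negative, reaction energy is said only for differences above 1.0 kcal/mol; both reaction energies are defined alike: the difference between the separate, relaxed molecules of the two sides, with the left-hand side subtracted; structures are not part of the comparison: reactants and products are the gas-phase ones in both media; what is compared throughout is the electronic reaction energy at B3LYP-D3(BJ)/def2-SVP. The reaction energies in the gas phase are -34.1 kcal/mol (the nitro member) and -31.7 kcal/mol (the ethyl member): the nitro member is lower in reaction energy by 2.4 kcal/mol. In a conductor-like polarizable continuum model of toluene the nitro member shows a reaction energy of -32.9 kcal/mol, the ethyl member one of -30.6 kcal/mol; the nitro member's reaction energy is the lower of the two, by 2.3 kcal/mol. On paper, the ethyl member's reaction forwards and the nitro member's backwards add up to an exchange, whose energy is the ethyl member's reaction energy less the nitro member's. From the gas phase to the conductor-like model of toluene, +1.2 kcal/mol is the shift of the nitro member's reaction energy and +1.1 kcal/mol that of the ethyl member's; with its sign, the difference is +2.4 kcal/mol before and +2.3 kcal/mol after the change, 0.1 kcal/mol apart. In this class, where 416 pairs of 385 reactions are counted, by size, reaction energies shift by 1.3 kcal/mol in the median and differences change by 0.2 kcal/mol; eight in ten differences change by no more than 0.4 kcal/mol; a lower member can be named in the gas phase in 191 pairs: in the conductor-like model of toluene the same member is lower in 179, the other in none, and the call is too close in 12; this pair was itself counted for the class. For one more pair from the class, take the difference in the conductor-like model of toluene to be its value in the gas phase: within 0.4 kcal/mol of that value eight times out of ten; of the 191 ranked pairs the ranking survives in 179; single reaction energies are shifted at least twice as much, 1.3 kcal/mol against 0.2 kcal/mol in the median; what is measured is the change of medium, not the error of the continuum model. The rule, applied to this pair, misses by 0.1 kcal/mol, within the 0.4 kcal/mol allowed; the ranking is the same both times: the nitro member lies lower in the gas phase and in the conductor-like model of toluene.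

How often such an estimate holds was counted on some computed cases of the class; for further cases it may hold less often.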